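`C[Si](C)(C)C[N+:1]([CH-:2][CH:5]=[CH2:9])=[CH2:3]`

Start with what hangs on the reacting atoms. The nitrogen N1 carries the formal positive charge and has three carbon neighbours: the methylene carbon C3, joined to it by a double bond; C2, which has one hydrogen and the formal negative charge; and the methylene carbon of a trimethylsilylmethyl group. C2 bears a vinyl group, in which C5 is the inner carbon with one hydrogen and C9 the terminal methylene, the two joined by a double bond. The reaction as drawn is `C[Si](C)(C)C[N+:1]([CH-:2][CH:5]=[CH2:9])=[CH2:3]>>C[Si](C)(C)C[N:1]1[CH:2]=[CH:5][CH2:9][CH2:3]1`. The step drawn here, read from left to right, is a 1,5-electrocyclisation of a C-vinyl azomethine ylide.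

Read the reactant as a chain of five atoms, C3, N1, C2, C5 and C9, with a methylene carbon at each end. Those two ends are the atoms that meet. C3-C9 forms, and this new bond closes the ring. It is the one bond drawn as forming, and the drawing shows none breaking. The rest of the change is a shift of double bonds along the chain: N1-C3 drops to a single bond, C5-C9 drops to a single bond, and C2-C5 rises to a double bond. The trimethylsilylmethyl group stays on N1 and none of its bonds is on the list of changes.

The product is a neutral five-membered ring of N1 and four carbons, with both formal charges gone. N1 now has three single bonds. C2 and C5 each keep one hydrogen and share the new double bond, while C3 and C9 are ring methylenes with two hydrogens each, linked by the new bond.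

Electronic energies in the gas phase, barriers from the reactant at its lowest located minimum; both levels on geometries from B3LYP-D3(BJ)/def2-SVP. The barrier of this step: 12.6 kcal/mol at M06-2X/def2-TZVP; 11.0 kcal/mol at ωB97M-V/def2-TZVP; the move, -1.6 kcal/mol. For that change the class's median is -1.6 kcal/mol over 93 steps computed alike; eight of ten lie between -2.4 kcal/mol and -1.4 kcal/mol; this step lies inside that span. The barrier at M06-2X/def2-TZVP with the class's median added came within 0.8 kcal/mol of the barrier at ωB97M-V/def2-TZVP in eight of ten or more of these steps: allow for as much on a next step of the class. For this step the sum is 11.0 kcal/mol and the barrier at ωB97M-V/def2-TZVP 11.0 kcal/mol: 0.0 kcal/mol apart, within the allowance; without the median added the miss is 1.6 kcal/mol; this step is one of the 93 steps counted.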